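Look at the reacting atoms in this step and ask what each one carries: `CC[C@H:8]1[O:9][C:3](=O)[C:5]1(C)C>>CC[CH:8]=[C:5](C)C.O=[C:3]=[O:9]`. As drawn, from left to right, this step is a loss of carbon dioxide from a beta-lactone ([2+2] cycloreversion to an alkene). What is the reactant, then? You have a ring of four atoms that holds an ester group. Which groups sit on that ring? C8 carries an ethyl group and one hydrogen, and you see it drawn with a defined configuration. C5 carries two methyl groups. C3 carries the carbonyl oxygen, and O9 is the ring oxygen between C3 and C8. What stands on the product side? You find two molecules: the alkene `CC[CH:8]=[C:5](C)C` and carbon dioxide, `O=[C:3]=[O:9]`. Which bonds are gone? C5-C3 breaks, and C8-O9 breaks. Which bonds change on the product side? C5-C8 rises to a double bond, and O9-C3 rises to a double bond. Where does that leave C3? It has two oxygen partners and no carbon partner. Both levels are run on one set of geometries, from B3LYP-D3(BJ)/def2-SVP; all energies are electronic energies in the gas phase; reaction energies are differences between the separate, relaxed molecules of the two sides. The reaction energy of this step is -12.3 kcal/mol at B3LYP/def2-SVP, -7.7 kcal/mol at B3LYP-D3(BJ)/def2-SVP; the shift is +4.6 kcal/mol. For this class (172 counted steps), the same change of level shifts the reaction energy by +4.2 kcal/mol in the median, by +3.4 kcal/mol to +4.8 kcal/mol in eight of ten; among those counted, this step lies inside that span. For a further step in this class, the estimate of the reaction energy at B3LYP-D3(BJ)/def2-SVP is the value at B3LYP/def2-SVP plus 4.2 kcal/mol, allowing 0.8 kcal/mol, as far as that span reaches from the median; the margin is on the shift between the two levels alone, not on how accurate either level is. Applied to this step, the rule turns -12.3 kcal/mol into -8.1 kcal/mol (plus 4.2 kcal/mol), where B3LYP-D3(BJ)/def2-SVP gives -7.7 kcal/mol; the two values lie 0.4 kcal/mol apart, inside the margin.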